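How far along its path does the saddle point of this step lie, and where does that place the step among others of its class?

The groups on and next to the reacting atoms can be read off the reaction as drawn: `O=C(C(F)(F)F)[CH2:8][c:9]1[n:5][o:7][c:4](=O)[o:3]1>>O=C(C(F)(F)F)[CH2:8][N:5]=[C:9]=[O:3].O=[C:4]=[O:7]`. The reactant holds a five-membered ring made of two carbons, two oxygens and one nitrogen. Ring carbon C9 is bonded to N5 and O3 in the ring and carries, outside the ring, the methylene carbon C8. C8 bears two hydrogens and a ketone carbonyl group, and the carbon of that carbonyl group in turn carries a trifluoromethyl group. The ketone carbonyl group and its trifluoromethyl group stand next to the reacting atoms and stay bonded to C8 on both sides of the reaction. N5 is bonded to C9 and O7 and bears no substituent of its own. Ring carbon C4 is bonded to O3 and O7 and carries an exocyclic oxygen. As drawn, from left to right, this step is a loss of carbon dioxide from a dioxazolone to an isocyanate (the Lossen type).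

The products are the isocyanate `[O:3]=[C:9]=[N:5][CH2:8]C(=O)C(F)(F)F` and carbon dioxide `O=[C:4]=[O:7]`. Getting from the ring to these two molecules takes changes at every ring atom. C8-C9, N5-O7 and C4-O3 break, three bonds in all. C8-N5 forms as the one new bond, and it puts the methylene carbon on nitrogen. C9-O3 rises to a double bond. C9 stays bonded to N5, and the three atoms N5, C9 and O3 make up the isocyanate group, which now carries C8 with its two hydrogens and its ketone carbonyl group on the nitrogen side. O7-C4 rises to a double bond. C4 keeps its exocyclic oxygen, and with O7 it makes up carbon dioxide. The five ring atoms are thus shared out between the two products: N5, C9 and O3 go to the isocyanate, and C4 and O7 go to carbon dioxide. All these bonds change in the same step. The path runs from the reactant over one saddle point to the two products, and the question is how much of each bond's change has been made at that saddle point.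

A bond's progress is the share made of its change in Wiberg bond order from end to end of the path; the energies, electronic, in the gas phase, at B3LYP-D3(BJ)/def2-SVP, count from the minimum at the reactant end of the path. 38.1 kcal/mol up to the saddle point, -43.6 kcal/mol from end to end of the path. At the saddle point C8-N5 measures 2.21 Å (bond order 0.13), C8-C9 measures 1.57 Å (bond order 0.82), N5-O7 measures 1.89 Å (bond order 0.37) and C4-O3 measures 2.31 Å (bond order 0.12). 46%: so far, on the mean, the four forming and breaking bonds have come at the saddle point; over 206 steps of the class, computed alike, the median is 45%, and the middle eight tenths run from 44% to 46%: this step lies at the upper edge of that span, within a point of its end. Halved at the median of their reaction energies, -46.1 kcal/mol, these steps show a median of 45% at the saddle points of the more downhill half and of 45% in the other half: within a point of each other: in this class the two halves do not part; this step is of the less downhill half. Beside two other classes computed alike, from the most downhill on, each with its median reaction energy and the median of how far the bonds have come at its saddle points: this step's own class, 206 steps: -46.1 kcal/mol, 45%; 124 steps of the kind a transfer of two hydrogens from formic acid to a carbonyl group, drawn as one step: -17.4 kcal/mol, 42%; 97 steps of the kind a [1,5]-sigmatropic shift of an acyl group around a cyclopentadiene ring: -1.7 kcal/mol, 50%. In this step's class the bonds have come within one point of the class's median in eight of ten or more of the steps: so much to allow for on a next step of the class.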